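Question: how far can the median of a class of reactions stand in for one of its members, here the addition of `CC(=O)O` to `C/C=C\O`?

The answer starts from the drawings. The whole change is `C[C:1](O)=[O:3].C/[CH:7]=[CH:5]\O>>C[C:1]1(O)[O:3][CH:5](O)[CH:7]1C`. In `C[C:1](O)=[O:3]` the atom C1 carries a methyl group and a hydroxyl group and is drawn with a double bond to O3. In `C/[CH:7]=[CH:5]\O` the atoms C5 and C7 are drawn with a double bond between them; C5 bears a hydroxyl group and C7 a methyl group. In the product `C[C:1]1(O)[O:3][CH:5](O)[CH:7]1C` C1 is joined to C7 and O3 to C5, so a ring of four atoms closes. Two bonds form: C1-C7 is a new bond and O3-C5 is a new bond. C5-C7 drops to a single bond, and C1-O3 drops to a single bond as well. At the transition state the reacting atoms form a ring of four atoms.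

To which class does this change belong, and over which reactions are its numbers counted?

What makes these reactions one class: C1-C7 and O3-C5 form, and C5-C7 and C1-O3 change their bond order; two reactant molecules; the RGD1 data set, computed anew at B3LYP-D3(BJ)/def2-SVP. Nothing else is shared by rule. The numbers of the class are counted over 40 of the reactions of this class from the RGD1 data set that we have computed anew, each with a path of our own that joins its two ends.

The lengths come next. How long is the new carbon-carbon bond at the saddle points of the class? The spread runs from a 10th-percentile C1-C7 length of 1.68 Å at the transition states of the class to a 90th-percentile C1-C7 length of 2.07 Å. What does that say for this reaction itself? For the carbon-carbon bond, the class card's estimate of 1.83 Å for C1-C7 at the transition state, made without this reaction, came out 0.05 Å too short. For the carbon-oxygen bond, the class card's estimate of 2.14 Å for O3-C5 at the transition state, made without this reaction, came out 0.02 Å too long. The optimised saddle point of this reaction has lengths of 1.88 Å for C1-C7 and 2.12 Å for O3-C5 at the transition state. Which of the two new bonds has come further there? A convention is needed for that question: by bond order is meant the Wiberg bond order in the IAO basis, at B3LYP-D3(BJ)/def2-SVP. On that measure, C1-C7 is further along than O3-C5 at the transition state. As to its place along the path, the saddle point is central.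

Now the energies, and with them the convention of this answer: the level is ωB97M-V/def2-TZVP//B3LYP-D3(BJ)/def2-SVP in the gas phase and the energies are given in electronic energy, unless something else is named; a barrier is counted from the complex of the two partners. How high is the climb in the class? The anchor is a median barrier of the class of 58.0 kcal/mol in electronic energy above the complex of the two partners. Toward the upper end of the spread stands a 90th-percentile barrier of the class of 71.6 kcal/mol. The energy balance of the class is described by a median reaction energy of the class of 8.9 kcal/mol in electronic energy.

How near does the card come to this one reaction? In the outcome, the class card's estimate of 57.3 kcal/mol for the barrier in electronic energy above the complex of the two partners at ωB97M-V/def2-TZVP//B3LYP-D3(BJ)/def2-SVP in the gas phase, made without this reaction, came out 1.4 kcal/mol too low. How reliable is such an estimate over the class? The test of the card yields a mean absolute error of 12.3 kcal/mol for the card's own estimate of the barrier in electronic energy (the median of the other members), each member left out in turn. By the same count, for 5% of the members the left-out estimate lies within two kcal/mol of the calculated barrier.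

What remains is the reaction's own result. For the addition itself the calculation finds a 58.7 kcal/mol barrier in electronic energy above the complex of the two partners at ωB97M-V/def2-TZVP//B3LYP-D3(BJ)/def2-SVP in the gas phase. The change from the complex to the ring compound comes with a reaction energy of 8.7 kcal/mol in electronic energy between the minima at the two ends of the path at ωB97M-V/def2-TZVP//B3LYP-D3(BJ)/def2-SVP in the gas phase.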